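Which bonds have to be made and broken, and between which named atoms, in `CC(=O)[C@:8](C)([CH3:3])[N+:7](C)(C)[O-:4]>>CC(=O)[C:8](C)=[CH2:3].C[N:7](C)[OH:4]`?

The step drawn here, read from left to right, is a Cope elimination.

One bond has to be made: H3-O4 forms. Two bonds have to be broken: H3-C3 breaks, and C8-N7 breaks. The remaining change lies between two carbons that are already joined: C3-C8 rises to a double bond.

Now let us read the left side, the single molecule `CC(=O)[C:8](C)([CH3:3])[N+:7](C)(C)[O-:4]`, with these atoms in mind. N7 carries four substituents: two methyl groups, O4 and C8. It bears a formal positive charge. O4 is joined to N7 alone and bears a formal negative charge, so the molecule is an amine oxide, neutral overall. C8 carries no hydrogen. Its four neighbours are N7, C3, another methyl group and the carbonyl carbon of an acetyl group. C3 is itself a methyl carbon, and H3 is one of its three hydrogens. O4 and H3 belong to the same molecule, linked through the chain of N7, C8 and C3.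

The right side holds two neutral molecules. In `[CH2:3]=[C:8](C)C(C)=O` the new feature is the double bond between C3 and C8: C3 is a methylene end with two hydrogens, and C8 keeps its methyl group and its acetyl group. In `C[N:7](C)[OH:4]` the new feature is the hydroxyl group made of O4 and the former H3, and N7 is an uncharged nitrogen bearing its two methyl groups and O4.

Both barriers count from the reactant at its lowest located minimum, at B3LYP-D3(BJ)/def2-SVP in the gas phase, with geometries and harmonic frequencies of that level; in this class one molecule passes through the saddle point. Added here is the change in zero-point energy, the energy that a molecule's vibrations keep even at absolute zero. The barrier goes from 11.7 kcal/mol in electronic energy to 8.2 kcal/mol with zero-point energy: by -3.5 kcal/mol. Four in five of 63 counted reactions of the class show a correction from -4.8 kcal/mol to -3.5 kcal/mol, median -4.3 kcal/mol. Among these reactions a correction of -4.3 kcal/mol brought the electronic barrier to the one with zero-point energy, within a margin of 0.8 kcal/mol, in at least four cases in five. What the median correction gives here, 7.4 kcal/mol, misses the computed 8.2 kcal/mol by 0.8 kcal/mol: inside the margin. B3LYP-D3(BJ)/def2-SVP puts this step's electronic barrier too low: on the same geometries ωB97M-V/def2-TZVP gives 23.7 kcal/mol.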